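Student: Which bonds change when this sulfur ring opens, and what does the calculation say of the step?

Tutor: Read the bonds off the labelled drawing, `C[C:8]1(C)[CH:2]=[CH:9][C:6](c2cccc([N+](=O)[O-])c2)=[CH:4][S:1]1>>C[C:8](C)=[CH:2]/[CH:9]=[C:6](/c1cccc([N+](=O)[O-])c1)[CH:4]=[S:1]`: S1-C8 is the one link between atoms that has to break, and the new bonds are double bonds between atoms that are already joined. As drawn, from left to right, this step is a six-electron ring opening of a 2H-thiopyran, in which the bond from sulfur to the saturated ring carbon breaks, to an open-chain thiocarbonyl compound with a cis middle double bond.

Take the reactant atom by atom. Its ring has six members, one sulfur and five carbons, running S1, C8, C2, C9, C6, C4 and back to S1. The sulfur S1 has two single bonds, one to C8 and one to C4. C8 carries two methyl groups. C2 and C9 each carry one hydrogen and share a double bond. C6 and C4 share the second double bond of the ring; C6 carries a phenyl ring with a nitro group meta to the point of attachment, and C4 carries one hydrogen.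

The product is an open chain with S1 at one end and C8, bearing its two methyl groups, further along the other end. S1 has C4 as its one neighbour, and S1-C4 rises to a double bond. C8-C2 rises to a double bond, and C9-C6 rises to a double bond. C2-C9 drops to a single bond, and C6-C4 drops to a single bond. Double and single bonds alternate along the chain from C8 to S1.

Both levels are run on one set of geometries, from B3LYP-D3(BJ)/def2-SVP; all energies are electronic energies in the gas phase; reaction energies are differences between the reactant and the product, each at its lowest located minimum. This step's reaction energy reads 12.9 kcal/mol at B3LYP-D3(BJ)/def2-SVP and 19.1 kcal/mol at ωB97M-V/def2-TZVP; that is a shift of +6.2 kcal/mol. For this class (290 counted steps), the median shift is +5.6 kcal/mol and eight of ten fall between +3.8 kcal/mol and +7.0 kcal/mol; this step, one of those counted, lies inside that span. With a further step of this class in hand, add 5.6 kcal/mol to its reaction energy at B3LYP-D3(BJ)/def2-SVP to estimate the one at ωB97M-V/def2-TZVP; 1.8 kcal/mol is the margin, as far as that span reaches from the median; such a margin covers the move from one level to the other and says nothing of the error left at the second. Worked on this step, 12.9 kcal/mol plus 5.6 kcal/mol makes 18.5 kcal/mol, against 19.1 kcal/mol at ωB97M-V/def2-TZVP, a gap of 0.6 kcal/mol, inside the margin.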